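Which bonds have to be made and broken in the step `c1ccc([C:9]#[N+:2][CH2-:7])cc1.N#CC[C:3]#[CH:8]>>N#CC[C:3]1=[CH:8][CH2:7][N:2]=[C:9]1c1ccccc1`, and what stands on each side of it?

The step drawn here, read from left to right, is a 1,3-dipolar cycloaddition of a nitrile ylide to an alkyne.

Two new bonds are needed: C9-C3 forms, and C7-C8 forms. The drawing has no bond that breaks. On the left stand two molecules. The ylide is a chain of three heavy atoms, C9, N2 and C7, with a phenyl ring on C9. A triple bond joins its carbon C9 to N2, and a single bond joins N2 to C7. N2 carries the formal positive charge, and C7, a methylene end, carries the formal negative charge. The alkyne is a terminal one: C3 and C8 share its triple bond, C8 bears one hydrogen, and C3 bears a cyanomethyl group, a methylene linked to a cyano group. On the right stands one neutral molecule, built on a five-membered ring of four carbons and one nitrogen. C3-C8 is a double bond there, and the ring's one carbon-nitrogen double bond stands where the ylide had its triple bond. C7 is now a ring methylene bonded to N2 and C8, and neither atom carries a formal charge.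

By reaction energy is meant the difference between the separate, relaxed molecules of the two sides; the comparison is of electronic energies in the gas phase; both levels are run on one set of geometries, from B3LYP-D3(BJ)/def2-SVP. The reaction energy of this step is -94.7 kcal/mol at B3LYP-D3(BJ)/def2-SVP, -89.3 kcal/mol at B3LYP-D3(BJ)/def2-TZVP, a shift of +5.4 kcal/mol. Among the 296 steps counted for this class, the shift has its median at +5.6 kcal/mol; +5.1 kcal/mol to +6.4 kcal/mol holds eight of ten; this step is among those counted and lies inside that span. For a further step of this class, add 5.6 kcal/mol to its reaction energy at B3LYP-D3(BJ)/def2-SVP to estimate the one at B3LYP-D3(BJ)/def2-TZVP; the margin is 0.8 kcal/mol, that span's farthest reach from its median; the margin tells how well the one level can stand in for the other in this class, not how accurate either is. Applied to this step, the rule turns -94.7 kcal/mol into -89.1 kcal/mol (plus 5.6 kcal/mol); at B3LYP-D3(BJ)/def2-TZVP the calculation gives -89.3 kcal/mol, a gap of 0.2 kcal/mol, inside the margin. With the geometries unchanged, a better level, ωB97M-V/def2-TZVP, gives this step a reaction energy of -98.0 kcal/mol.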